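What sits on and next to the atoms that will react? In `C[CH:8]1C[C:6]1(C)[CH3:1]` a three-membered ring holds C6, C8 and one ring methylene carbon. C8 carries a methyl group and one hydrogen. C6 carries no hydrogen of its own but two methyl groups, and one of these is C1, which bears H1 among its three hydrogens. The second molecule, `N[CH:9]=[O:5]`, has an amino group and a hydrogen on C9, and C9 is doubly bonded to O5.

What has to change? The step as drawn is `C[CH:8]1C[C:6]1(C)[CH3:1].N[CH:9]=[O:5]>>C[CH:8](C[C:6](C)=[CH2:1])[CH:9](N)[OH:5]`. C8-C9 and H1-O5 are the new bonds, C6-C8 and C1-H1 break, C6-C1 rises to a double bond and C9-O5 drops to a single bond. On the right-hand side the three-membered ring is gone, O5 carries the former H1 as a hydroxyl group, and C9 still bears the amino group. At the transition state the reacting atoms C6, C8, C9, O5, H1 and C1 form a ring of six atoms.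

What kind of step should this be? The forecaster pictured an ene-type step, with the ring bond C6-C8 playing the part of the double bond. H1 would pass to O5 as C8 attacks C9. The path should run in a single stage, with one transition state and all the bond changes coupled.

How hard should it be? The forecaster reasoned that a sigma bond of the ring would deliver its electrons less readily than a pi bond. The alignment of the ring bond with the forming C8-C9 bond and the migrating hydrogen was thought to be awkward. The forecaster thought that the amino group on C9 would make the carbonyl a weak partner for the attacking carbon. The forecaster expected a high barrier.

In what sequence should the bonds move, and where should the top lie? The forecaster expected C8-C9 to change before C1-H1, with H1 still largely on C1 while the carbon contact developed. The transition state should be central, with incomplete progress in every bond.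

Two notes come before the numbers. Energies are given in electronic energy at B3LYP-D3(BJ)/def2-SVP in the gas phase, unless something else is named, and a barrier is counted from the complex of the two partners. The bond orders are of Wiberg's kind, in the IAO basis and the charges are IAO charges.

Where do the atoms stand near the start of the stretch in which the bonds change? The four distances to look at are C8 to C9, H1 to O5, and the two bonds C6-C8 and C1-H1. At 2% of the stretch of the path in which the bonds change the electronic energy at B3LYP-D3(BJ)/def2-SVP in the gas phase is 30.3 kcal/mol above the complex of the two partners, with C8-C9 at 2.55 Å (bond order 0.04), H1-O5 at 1.84 Å (0.04), C6-C8 at 1.75 Å (0.85), C1-H1 at 1.09 Å (0.91).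

How high is the top of the path, and where does it lie? The transition state comes at 48% of the stretch of the path in which the bonds change. There the calculation gives a 68.2 kcal/mol barrier in electronic energy above the complex of the two partners at B3LYP-D3(BJ)/def2-SVP in the gas phase. Beside it stands a 74.7 kcal/mol barrier in electronic energy above the complex of the two partners at ωB97M-V/def2-TZVP//B3LYP-D3(BJ)/def2-SVP in the gas phase. The blind forecast of 52.0 kcal/mol for the barrier in electronic energy above the complex of the two partners at B3LYP-D3(BJ)/def2-SVP in the gas phase was 16.2 kcal/mol too low. As to the position along the path, the blind forecast that the transition state would be central holds: judged by how far the bond changes have come, the transition state is central.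

Do the four bonds change all at once or one after the other? Each bond can be placed on the stretch by itself. For the bonds that form, C8-C9 is half changed at 50% of the stretch of the path in which the bonds change and H1-O5 is half changed at 49% of that stretch. For the bonds that break, C6-C8 is half changed at 42% of that stretch and C1-H1 is half changed at 48% of that stretch. At the transition state, H1-O5 and C8-C9 are about equally far along. On sequence, the blind forecast that C8-C9 would change before C1-H1 along the path stays open: the calculation does not settle it. The forecast that the path would run in one stage holds: along the path the bonds change in one stage.

What stands at the far side of the stretch? The same four distances are the ones to read again, with C8-C9 and H1-O5 as the new bonds and C6-C8 and C1-H1 as the ones that break. At 99% of the stretch of the path in which the bonds change the electronic energy at B3LYP-D3(BJ)/def2-SVP in the gas phase is 32.7 kcal/mol above the complex of the two partners, with C8-C9 at 1.74 Å (bond order 0.89), H1-O5 at 0.97 Å (0.79), C6-C8 at 2.41 Å (0.02), C1-H1 at 1.84 Å (0.06). The point at 99% of that stretch is not the path's end: its energy stands 23.5 kcal/mol above the minimum at the product end of the path. The step has a reaction energy of 9.2 kcal/mol in electronic energy between the minima at the two ends of the path at B3LYP-D3(BJ)/def2-SVP in the gas phase.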